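Bonds to make and break in `C[CH:2]=[N+:3]=[N-:4].CN(c1ccccc1)[C:7]#[N:1]>>CN(c1ccccc1)[C:7]1=[N:1][N:4]=[N:3][C@H:2]1C`: C2-C7 and N4-N1 form, C2-N3 drops to a single bond, and C7-N1 drops to a double bond. The step drawn here, read from left to right, is a 1,3-dipolar cycloaddition of a diazo compound to a nitrile.

Now the partners, one at a time. `C[CH:2]=[N+:3]=[N-:4]` is diazoethane. Its carbon C2 carries a methyl group and one hydrogen and is drawn doubly bonded to N3. N3 is the middle nitrogen, with a formal plus charge, and it is doubly bonded to the end nitrogen N4, with a formal minus charge. So C2, N3 and N4 make a chain of three atoms, carbon at one end and nitrogen at the other. `CN([C:7]#[N:1])c1ccccc1` is a cyanamide: its cyano group, C7 triple-bonded to N1, sits on an amine nitrogen through C7. That amine nitrogen also carries a methyl group and a phenyl ring. None of the bonds to that nitrogen changes in this step, and neither do the bonds within its two other groups. The methyl group and the hydrogen on C2 also stay where they are.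

Pairing the ends: the carbon end of the chain, C2, bonds to the nitrile carbon C7, and the nitrogen end, N4, bonds to the nitrile nitrogen N1. Carbon meets carbon, nitrogen meets nitrogen. N3-N4 is drawn as a double bond on both sides of the arrow, so the drawn structures show no change there.

New in the product is a five-membered ring of C2, C7, N1, N4 and N3, and both formal charges are gone. C2 is now a stereocentre as drawn, and C7 bears the amine nitrogen.

Both barriers count from the separated molecules, at B3LYP-D3(BJ)/def2-SVP, with geometries and harmonic frequencies of that level, as ideal gases at 298.15 K and 1 atm each; in this class two molecules meet at the saddle point. A Gibbs free energy of activation adds to the electronic barrier the changes in zero-point energy, thermal enthalpy and, times minus the temperature, entropy. 16.1 kcal/mol in electronic energy, 30.3 kcal/mol in free energy: a correction of +14.2 kcal/mol. The entropy term alone comes to +13.7 kcal/mol: at the saddle point two molecules move as one unit, and free motion has turned into vibration. In the 47 reactions counted for this class the median correction is +13.9 kcal/mol, four in five from +12.7 kcal/mol to +14.6 kcal/mol; here it lies inside that range. For a further reaction of the class: its electronic barrier plus 13.9 kcal/mol, margin 1.2 kcal/mol: enough in at least four of five counted reactions. 16.1 kcal/mol plus 13.9 kcal/mol makes 30.0 kcal/mol; computed: 30.3 kcal/mol; the gap, 0.3 kcal/mol, lies inside the margin.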